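Bonds to sort out in `Fc1c(F)c(F)c(/[CH:6]=[CH:4]/[CH2:8][B:3](Cl)Cl)c(F)c1F>>Fc1c(F)c(F)c([C@H:6]([CH:4]=[CH2:8])[B:3](Cl)Cl)c(F)c1F`: B3-C6 forms and B3-C8 breaks, so boron moves from one end of a three-carbon chain to the other. Note to self on the starting molecule: the chain runs C8, C4, C6. C8 is a methylene carbon, and it carries the boron B3, whose other two substituents are chlorine atoms. C4 sits in the middle and carries one hydrogen. C6 carries one hydrogen and a pentafluorophenyl ring, so the ring carbons on either side of the attachment point both bear fluorine, and so does the one opposite it. The double bond of the reactant is C4-C6, drawn (E). This is one molecule going to an isomer of itself, with no partner involved. C4-C6 drops to a single bond, and C8-C4 rises to a double bond. What is new in the product: C8 is now the methylene end of a vinyl group, and C6 is a stereocentre bearing hydrogen, boron, the ring and that vinyl group.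

For this reaction's class there is a card (a summary in numbers, counted over reactions of one class), made from 32 reactions that we computed ourselves; as drawn, each is a 1,3-borotropic shift of an allylboron compound; these reactions all start from an allyldichloroborane with an (E) group on the far end carbon of the allyl part. The level is ωB97M-V/def2-TZVP//B3LYP-D3(BJ)/def2-SVP in the gas phase, the energies are electronic, and a barrier counts from the minimum at the reactant end of the path. The card's barriers have a median of 22.5 kcal/mol; eight of ten lie between 21.0 kcal/mol and 25.6 kcal/mol. As an estimate for a member left out, the median of the others has a mean absolute error of 1.3 kcal/mol; for 84% of the members it lies within two kcal/mol. This reaction's own estimate, made without it, is 22.5 kcal/mol. 23.4 kcal/mol is the barrier from this reaction's own calculation. The range of eight in ten of the card's barriers has this one inside it. Estimate and calculation lie 0.9 kcal/mol apart, the estimate too low; on the mean the card errs by 1.3 kcal/mol, so this miss is the smaller. At the saddle point, B3-C6: between 1.73 Å and 1.77 Å in eight of ten of the card's reactions, 1.75 Å by the card's estimate, 1.77 Å in the calculation; B3-C8: between 1.85 Å and 1.92 Å in eight of ten of the card's reactions, 1.89 Å by the card's estimate, 1.88 Å in the calculation.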